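`CC(C)[C:7]#[N+:6][O-:8].CO[C:1]#[CH:4]>>CO[c:1]1[c:7](C(C)C)[n:6][o:8][cH:4]1`

`CC(C)[C:7]#[N+:6][O-:8].C[C:1]#[CH:4]>>CC(C)[c:7]1[n:6][o:8][cH:4][c:1]1C`

The two reactions drawn here belong to one class: read from left to right, each is a 1,3-dipolar cycloaddition of a nitrile oxide to an alkyne.

What stays the same in both reactions: the nitrile oxide, with its isopropyl group on C7, a triple bond C7-N6, a positive charge on N6 and a negative charge on O8. The alkyne is built alike in both as well, a terminal triple bond C1-C4 with one hydrogen on C4. Two bonds form in the methoxy member and in the methyl member: C7-C1 and O8-C4. The carbon end of the nitrile oxide joins C1, and its oxygen end joins C4. No bond is drawn as breaking. C7-N6 and C1-C4, triple in the reactants, are ring bonds in the products, and the drawn charges on N6 and O8 are gone. The one change is the group on C1: a methoxy group, bound through its oxygen, in the methoxy member, and a methyl group in the methyl member. C1 gains a bond, so the changed group sits directly on a reacting atom. Each product is an isoxazole, a ring of five atoms running C1, C7, N6, O8, C4, with the isopropyl group on C7, hydrogen on C4 and the changed group on C1.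

Both members' barriers are counted from the separated molecules; at 1.0 kcal/mol or less a gap counts as too close to call; the level and the medium stay the same throughout: B3LYP-D3(BJ)/def2-SVP, in the gas phase; each structure is optimised at B3LYP-D3(BJ)/def2-SVP, and the harmonic frequencies are computed on it at the same level; the zero-point-corrected energy is the electronic energy plus the zero-point energy of the harmonic vibrations.

In electronic energy one finds a barrier of 9.8 kcal/mol for the methoxy member and of 12.7 kcal/mol for the methyl member; between the two lies a gap of 2.9 kcal/mol, the methoxy member being the lower.

In the zero-point-corrected energy the barrier is 10.4 kcal/mol for the methoxy member and 13.7 kcal/mol for the methyl member; the methoxy member's is the lower by 3.3 kcal/mol.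

From electronic energy to the zero-point-corrected energy the methoxy member's barrier moves by +0.6 kcal/mol and the methyl member's by +1.0 kcal/mol; the gap between the two, counted as the methyl member's barrier less the methoxy member's, changes from +2.9 kcal/mol to +3.3 kcal/mol, by 0.4 kcal/mol.

For the 101 pairs counted in this class, which 82 reactions make up, the sizes of the moves have these medians: 0.6 kcal/mol for a barrier, 0.2 kcal/mol for a gap; for eight of ten gaps the move is 0.4 kcal/mol or less; of the 51 pairs whose gap is called in electronic energy, the order in the zero-point-corrected energy is the same in 49, the reverse in none and too close to call in 2; this pair is among those counted.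

When a further pair of the class is taken up, the gap in electronic energy stands for the gap in the zero-point-corrected energy, give or take 0.4 kcal/mol in eight cases of ten; against a gap's 0.2 kcal/mol, a barrier's own median move is 0.6 kcal/mol: twice as much or more; these numbers leave aside how near the harmonic treatment comes to the truth.

With 0.4 kcal/mol, the move of this pair's gap lies within the allowance of 0.4 kcal/mol; the pair's order holds: the methoxy member has the lower barrier in electronic energy and in the zero-point-corrected energy.

How often such an estimate holds was counted on some computed cases of the class; for further cases it may hold less often.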